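What happens in this step, and which bonds change between which atoms?

Let us begin with the groups around the reacting atoms, in the step as drawn: `N#Cc1ccc([C:4](=[CH:10]/[CH:3]=[CH2:7])/[CH:6]=[CH:9]\[CH3:2])cc1>>N#Cc1ccc([C:4](/[CH:10]=[CH:3]\[CH3:7])=[CH:6]/[CH:9]=[CH2:2])cc1`.

As drawn, from left to right, this step is a [1,7]-sigmatropic hydrogen shift.

The reactant is an open chain of seven carbons, running C2, C9, C6, C4, C10, C3, C7, and it has one branch. C2 is a methyl carbon at one end of the chain and bears H2 with two further hydrogens. C7 is a methylene end at the other end of the chain, with two hydrogens and a double bond to C3. The branch stands on C4, the middle carbon of the chain: a benzene ring with a cyano group at the ring position opposite C4. C4 carries no hydrogen, while C9, C6, C10 and C3 carry one each. Three double bonds alternate with single bonds along the chain: C9-C6, C4-C10 and C3-C7. The benzene ring and its cyano group stand outside the bonds that change.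

Now the changes. H2 leaves C2: the H2-C2 bond breaks, and the H2-C7 bond forms. Every bond of the chain between C2 and C7 changes its order. C2-C9 rises to a double bond, C6-C4 rises to a double bond, and C10-C3 rises to a double bond. C9-C6 drops to a single bond, C4-C10 drops to a single bond, and C3-C7 drops to a single bond.

New in the product: C7 is a methyl carbon that holds the former H2, C2 is a methylene end, and the double bond at C4 runs to C6. Without labels, `C=C/C=C(\C=C/C)c1ccc(C#N)cc1` and `C=C/C=C(\C=C/C)c1ccc(C#N)cc1` are identical.

Counted from the reactant at its lowest located minimum: electronic energies, gas phase, geometries from B3LYP-D3(BJ)/def2-SVP throughout. +1.9 kcal/mol: by so much this step's barrier moves from B3LYP-D3(BJ)/def2-SVP, 20.9 kcal/mol, to B3LYP-D3(BJ)/def2-TZVP, 22.8 kcal/mol. Over 151 steps of the class, computed alike, that change has a median of +2.1 kcal/mol; its middle eight tenths run from +1.8 kcal/mol to +2.7 kcal/mol: this step lies inside that span. A next step of this class computed alike: its barrier at B3LYP-D3(BJ)/def2-SVP plus the class's median, give or take 0.6 kcal/mol, is what to expect at B3LYP-D3(BJ)/def2-TZVP: it held in eight of ten or more of these steps. For this step too the sum came within the allowance: 23.0 kcal/mol, 0.2 kcal/mol from its barrier at B3LYP-D3(BJ)/def2-TZVP.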